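The bonds to be made in `C[C:2]#[N+:4][S-:5].C[C:7]1=[CH:6]CCCC1=O>>C[C:2]1=[N:4][S:5][C@:7]2(C)C(=O)CCC[C@H:6]12` are C2-C6 and S5-C7, and no bond is broken outright. The step drawn here, read from left to right, is a 1,3-dipolar cycloaddition of a nitrile sulfide to an alkene. Two molecules stand on the left. The nitrile sulfide `C[C:2]#[N+:4][S-:5]` reacts through the atoms C2, N4 and S5, with a methyl group on C2, a formal positive charge on N4 and a formal negative charge on S5. The alkene `C[C:7]1=[CH:6]CCCC1=O` is a cyclohexenone, a six-membered carbocycle that holds a ketone carbonyl group and one ring double bond. That double bond is C6-C7: C7 carries a methyl group and the carbonyl carbon, and C6 carries a hydrogen. The product `C[C:2]1=[N:4][S:5][C@:7]2(C)C(=O)CCC[C@H:6]12` is a single bicyclic molecule, in which a five-membered ring of sulfur, nitrogen and three carbons is fused to the six-membered carbocycle. In the new bonds, S5 is joined to the methyl-bearing C7 and C2 to the hydrogen-bearing C6. C6-C7 drops to a single bond. C2-N4, drawn triple on the left, drops to a double bond. N4 and S5 carry no formal charge on the right. The drawing gives C6 and C7 each a defined configuration. Everything here is at B3LYP-D3(BJ)/def2-SVP in the gas phase, the geometries and harmonic frequencies too; throughout this class two molecules become one; a reaction energy here is the product side's energy less the reactant side's, taken between the separate, relaxed molecules of the two sides; 298.15 K, every species an ideal gas at 1 atm. For this step the calculation gives a reaction energy of -38.2 kcal/mol in electronic energy and of -21.1 kcal/mol in free energy: its correction is +17.1 kcal/mol. +14.7 kcal/mol is the entropy term by itself: two freely moving molecules have become one, which trades translation and rotation for vibration; beside the entropy term stands +2.4 kcal/mol of zero-point energy and thermal enthalpy. Whatever the class, over 22,021 computed steps in which two molecules become one, the largest with 28 non-hydrogen atoms, the middle one of the corrections is +18.1 kcal/mol; four in five stay between +16.1 kcal/mol and +19.7 kcal/mol; a step of an unknown class can go by this: add 18.1 kcal/mol to its electronic reaction energy, give or take 2.0 kcal/mol. That count is mostly of cycloadditions, though, and a whole class of any kind can lie outside its margin, often at about 15 kcal/mol. Narrowed to this class (792 counted steps) the median correction is +17.5 kcal/mol and four in five fall between +16.2 kcal/mol and +18.8 kcal/mol; the step told here stands inside that range. To estimate the reaction energy in free energy of a further step of this class, add 17.5 kcal/mol to its electronic reaction energy and allow 1.3 kcal/mol (how far that range reaches from its median); what the margin covers is the correction's spread, not the error of a reaction energy. Worked on this step, the rule by the count of molecules gives -20.1 kcal/mol; computed: -21.1 kcal/mol; 1.0 kcal/mol apart, inside the count's margin of 2.0 kcal/mol. By the class's rule the estimate is -38.2 kcal/mol plus 17.5 kcal/mol, or -20.7 kcal/mol: a gap of 0.4 kcal/mol to the computed -21.1 kcal/mol, inside that rule's margin of 1.3 kcal/mol; the nearer estimate is the class's. With the geometries unchanged, a better level, ωB97M-V/def2-TZVP, gives this step an electronic reaction energy of -45.6 kcal/mol.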